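`C[C:6](=[O:8])[CH:5]=[C:7]=[O:3].CC[C:4]#[CH:10]`

A methyl group on the carbonyl carbon C6 and an ethyl group on the alkyne carbon C4 stand beside the reacting atoms in `C[C:6](=[O:8])[CH:5]=[C:7]=[O:3].CC[C:4]#[CH:10]>>CC[c:4]1[c:7](=[O:3])[cH:5][c:6](C)[o:8][cH:10]1`. The step drawn here, read from left to right, is a [4+2] cycloaddition of an alpha-oxoketene with an alkyne to a 4H-pyran-4-one. The first molecule, `C[C:6](=[O:8])[CH:5]=[C:7]=[O:3]`, is a short open chain. C6 carries the methyl group and the carbonyl oxygen O8 and is joined to C5, which bears a hydrogen and is doubly bonded to the ketene carbon C7. C7 is in turn doubly bonded to O3. The four atoms O8, C6, C5 and C7 make up the part of this chain that enters the new ring, while O3 and the methyl group remain outside it. The second molecule, `[CH:10]#[C:4]CC`, is a terminal alkyne: C10 bears a hydrogen and C4 bears the ethyl group. Every atom of both molecules appears in the product, and no fragment leaves. Two bonds form between the molecules. O8-C10 forms, joining the carbonyl oxygen to the hydrogen-bearing alkyne carbon, and C7-C4 forms, joining the ketene carbon to the ethyl-bearing alkyne carbon. Within the chain, O8-C6 drops to a single bond, C6-C5 rises to a double bond and C5-C7 drops to a single bond. In the alkyne, C10-C4 drops to a double bond. The product, `CC[c:4]1[cH:10][o:8][c:6](C)[cH:5][c:7]1=[O:3]`, holds a new six-membered ring in which O8 links C6 and C10. C7 is now a ring carbonyl carbon bearing O3, and the ethyl group on C4 stands next to it.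

Both barriers are electronic energies in the gas phase, counted from the separated molecules, on geometries from B3LYP-D3(BJ)/def2-SVP. -6.4 kcal/mol: by so much this step's barrier moves from B3LYP/def2-SVP, 21.9 kcal/mol, to B3LYP-D3(BJ)/def2-SVP, 15.5 kcal/mol. For that change the class's median is -5.9 kcal/mol over 47 steps computed alike; eight of ten lie between -7.9 kcal/mol and -5.5 kcal/mol; this step lies inside that span. The barrier at B3LYP/def2-SVP with the class's median added came within 2.0 kcal/mol of the barrier at B3LYP-D3(BJ)/def2-SVP in eight of ten or more of these steps: allow for as much on a next step of the class. Tried on this step: 16.0 kcal/mol expected, 15.5 kcal/mol found at B3LYP-D3(BJ)/def2-SVP: off by 0.5 kcal/mol, inside the allowance. B3LYP-D3(BJ)/def2-SVP puts this step's barrier too low: on the same geometries ωB97M-V/def2-TZVP gives 24.0 kcal/mol.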